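`CS[C:8](=[S:3])[O:4][c:5]1ccc(Oc2ccccc2)cc1>>CS[C:8]([S:3][c:5]1ccc(Oc2ccccc2)cc1)=[O:4]`

`CS[C:8](=[S:3])[O:4][c:5]1ccccc1>>CS[C:8]([S:3][c:5]1ccccc1)=[O:4]`

Read from left to right, both reactions drawn here are of one class: each is a 1,3 shift of an aryl group from oxygen to sulfur in O-aryl thiono compounds.

One group separates the two starting materials: the phenoxy member carries a phenoxy group on its benzene ring, and the hydrogen member has a plain hydrogen at that spot. That ring carbon stands para to C5, the ring carbon bonded to the oxygen O4. The changed group therefore sits on no reacting atom and next to none; two ring carbons lie between it and C5 on either side. The oxygen of the phenoxy group links the ring to a second, unsubstituted benzene ring.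

The rest of the two molecules is drawn alike. Each starting material has a central carbon, C8, with three neighbours: sulfur S3 through a double bond, oxygen O4 through a single bond, and a second sulfur that carries a methyl group. O4 links C8 to the aryl ring at C5. In both reactions the aryl ring changes its attachment: the new bond C5-S3 forms and the bond C5-O4 breaks. Around C8, the bond C8-S3 drops to a single bond and O4-C8 rises to a double bond. The product of each member is a carbonyl compound, with O4 doubly bound to C8 and two sulfurs on that carbon: the one with the methyl group, and S3, which now holds the aryl ring through C5. The phenoxy member's product has the phenoxy group para to C5, and the hydrogen member's product has a plain phenyl ring on S3.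

The barriers are given at B3LYP-D3(BJ)/def2-SVP, in the gas phase, all of them; a barrier means, for both members, the height above the reactant at its lowest located minimum; one set of geometries, from B3LYP-D3(BJ)/def2-SVP, serves both kinds of energy, and the harmonic frequencies come from there too; which barrier is the lower is said only for gaps over 1.0 kcal/mol; the free energies are for 298.15 K, each molecule taken as an ideal gas at 1 atm.

For the phenoxy member the barrier in electronic energy is 41.4 kcal/mol, for the hydrogen member it is 40.4 kcal/mol: 1.0 kcal/mol apart, and so too close to call.

The phenoxy member comes to a barrier of 40.9 kcal/mol in free energy, the hydrogen member to one of 39.5 kcal/mol; the gap is 1.4 kcal/mol, and the lower barrier is the hydrogen member's.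

From electronic energy to free energy the phenoxy member's barrier moves by -0.5 kcal/mol and the hydrogen member's by -0.9 kcal/mol; with its sign, as the hydrogen member's barrier less the phenoxy member's, the gap reads -1.0 kcal/mol and then -1.4 kcal/mol: a move of 0.4 kcal/mol.

Across 43 counted pairs of 48 reactions in this class, a single barrier moves by a median of 1.2 kcal/mol, the gap of a pair by a median of 0.3 kcal/mol, signs left aside; eight of ten gaps stay within 0.5 kcal/mol; the order that is called in electronic energy, in 13 pairs, stands in free energy in 12, is turned round in none and is too close to call in 1; the count takes in this pair too.

Turning to a further pair of the class, the gap in free energy is usually found within 0.5 kcal/mol of the gap in electronic energy; the barriers themselves move at least twice as far: 1.2 kcal/mol in the median against 0.3 kcal/mol; how true the harmonic treatment is lies outside these numbers.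

With 0.4 kcal/mol, the move of this pair's gap lies within the allowance of 0.5 kcal/mol; the order of the two is too close to call in electronic energy and called in free energy, with the hydrogen member the lower.

How often such an estimate holds was counted on some computed cases of the class; for further cases it may hold less often.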